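`C[SiH2:5][CH2:2]/[CH:1]=[CH:3]/C(F)F`

The bonds to be made and broken, Si5-C3 and Si5-C2, stand in the reaction as drawn: `C[SiH2:5][CH2:2]/[CH:1]=[CH:3]/C(F)F>>C[SiH2:5][C@@H:3](C(F)F)[CH:1]=[CH2:2]`. On the left, silicon Si5 carries a methyl group and is bonded to the methylene carbon C2, while C3, at the far end of the double bond, bears the difluoromethyl group. On the right, Si5-C3 is the new bond and Si5-C2 is lost. C2-C1 rises to a double bond, and C1-C3 drops to a single bond. As drawn, from left to right, this step is a 1,3-silyl shift of an allylsilane.

How high is the saddle point between these two structures? How does that height change with the kind of energy quoted, and with the point from which it is counted? Barriers are counted from the reactant at its lowest located minimum; unless something else is named they are given in electronic energy, in the gas phase, at ωB97M-V/def2-TZVP//B3LYP-D3(BJ)/def2-SVP. On this footing the calculation gives a 48.9 kcal/mol barrier in electronic energy above the reactant at its lowest located minimum at ωB97M-V/def2-TZVP//B3LYP-D3(BJ)/def2-SVP in the gas phase.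

The bare electronic energy is only the first kind of energy in the series. The next kind includes the zero-point term, and the step then has a 47.7 kcal/mol barrier in electronic energy with zero-point energy above the reactant at its lowest located minimum at ωB97M-V/def2-TZVP//B3LYP-D3(BJ)/def2-SVP in the gas phase. For the shift itself, at B3LYP-D3(BJ)/def2-SVP in the gas phase, electronic energy with zero-point energy in place of electronic energy lowers the barrier, counted from the reactant at its lowest located minimum, by 1.2 kcal/mol. Enthalpy comes next; the enthalpy of activation is the difference in enthalpy between the transition state and the reactant at a given temperature. Its value here is a 47.4 kcal/mol barrier in enthalpy above the reactant at its lowest located minimum at ωB97M-V/def2-TZVP//B3LYP-D3(BJ)/def2-SVP in the gas phase. As a shift, at B3LYP-D3(BJ)/def2-SVP in the gas phase, enthalpy in place of electronic energy lowers the barrier, counted from the reactant at its lowest located minimum, by 1.5 kcal/mol.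

Free energy is the following kind, and the calculation places a 48.6 kcal/mol barrier in free energy (harmonic, 1 atm) above the reactant at its lowest located minimum at ωB97M-V/def2-TZVP//B3LYP-D3(BJ)/def2-SVP in the gas phase on the step. Its shift comes out plainly: at B3LYP-D3(BJ)/def2-SVP in the gas phase, free energy (harmonic, 1 atm) in place of electronic energy moves the barrier, counted from the reactant at its lowest located minimum, by 0.3 kcal/mol, which counts as about the same. A change of standard state brings a 48.6 kcal/mol barrier in free energy (harmonic, 1 M) above the reactant at its lowest located minimum at ωB97M-V/def2-TZVP//B3LYP-D3(BJ)/def2-SVP in the gas phase. The treatment of the low modes is the remaining variation. With it, the step has a 48.3 kcal/mol barrier in free energy (low modes after Grimme, 1 atm) above the reactant at its lowest located minimum at ωB97M-V/def2-TZVP//B3LYP-D3(BJ)/def2-SVP in the gas phase, and the other standard state gives a 48.3 kcal/mol barrier in free energy (low modes after Grimme, 1 M) above the reactant at its lowest located minimum at ωB97M-V/def2-TZVP//B3LYP-D3(BJ)/def2-SVP in the gas phase. In terms of the shift, at B3LYP-D3(BJ)/def2-SVP in the gas phase, free energy (low modes after Grimme, 1 atm) in place of electronic energy moves the barrier, counted from the reactant at its lowest located minimum, by 0.6 kcal/mol, which counts as about the same.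

From where is the barrier counted? This step has one reactant, and two zeros are in use for it: its lowest minimum and the minimum at the reactant end of the path. The step then has a 48.6 kcal/mol barrier in electronic energy above the minimum at the reactant end of the path at ωB97M-V/def2-TZVP//B3LYP-D3(BJ)/def2-SVP in the gas phase.

The path ends at the isomer `C=C[C@@H]([SiH2]C)C(F)F`. The calculation gives a 0.9 kcal/mol reaction energy in electronic energy between the minima at the two ends of the path at ωB97M-V/def2-TZVP//B3LYP-D3(BJ)/def2-SVP in the gas phase. The geometry level gives a 0.8 kcal/mol reaction energy in electronic energy between the minima at the two ends of the path at B3LYP-D3(BJ)/def2-SVP in the gas phase.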